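The groups on the reacting atoms can be read straight off the drawing: `N=[C:3]=[CH:6][CH3:1]>>[H]/N=[CH:3]\[CH:6]=[CH2:1]`. Sorted by what happens to the bonds, this step stands with steps that start from one molecule, from a public data set, recomputed alike, in which likewise a carbon-hydrogen bond forms, a carbon-hydrogen bond breaks, a carbon-carbon single bond becomes a double bond and a carbon-carbon double bond becomes a single bond. Of a structure only the changing bonds, and which of them have an atom in common, decide on membership; 8 non-hydrogen atoms is the largest member's size. The starting molecule is a ketenimine. Three carbons and one nitrogen make up its unbranched chain, and C3 sits in the middle of two cumulated double bonds, one to the nitrogen and one to C6. The nitrogen carries a single hydrogen. C3 carries no hydrogen at all, only its two double bonds. C6 bears one hydrogen and a methyl group, whose carbon is C1. C1 is the one saturated carbon in the molecule, and H1 is one of its three hydrogens. In the step, H1 passes from C1 across C6 to C3: C1-H1 breaks and C3-H1 forms. C6-C1 rises to a double bond, and C3-C6 drops to a single bond. At the saddle point the reacting atoms C1, H1, C3 and C6 form a ring of four atoms. The product is an open-chain unsaturated imine: C3 now bears the former H1, and C1 has become a methylene end with two hydrogens. Barriers from the minimum at the reactant end of the path, in electronic energy, in the gas phase, on geometries optimised at B3LYP-D3(BJ)/def2-SVP. 76.8 kcal/mol at B3LYP/def2-SVP, 76.4 kcal/mol at B3LYP-D3(BJ)/def2-SVP: this step's barrier moves by -0.4 kcal/mol between the two. The class's own record, 194 steps computed alike: a median move of -0.1 kcal/mol, eight of ten from -0.6 kcal/mol to +0.3 kcal/mol: this step lies inside that span. The class's median move is small, -0.1 kcal/mol, so it is the allowance that counts; for a next step computed alike expect the barrier at B3LYP-D3(BJ)/def2-SVP within 0.5 kcal/mol of its barrier at B3LYP/def2-SVP plus the class's median: it held in eight of ten or more of these steps. This step's own barriers, 76.8 kcal/mol at B3LYP/def2-SVP and 76.4 kcal/mol at B3LYP-D3(BJ)/def2-SVP, differ by 0.4 kcal/mol; once the median is added the distance is 0.3 kcal/mol (the sum: 76.7 kcal/mol): within the allowance. The 194 steps counted include this step.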